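The reactant `O=[C:3]1[C@H:6]2[CH:11]=[C:1](c3ccccc3)[C@@H:10]([O:7]1)[C:9](CO)=[CH:4]2` carries a phenyl group on C1 and a hydroxymethyl group on C9. Both of these carbons are bonded to C10, a bridgehead that bears one hydrogen and the ring oxygen O7. The other bridgehead, C6, bears one hydrogen, and its carbon neighbours are the carbonyl carbon C3 and the two unsubstituted alkene carbons C11 and C4. Three bridges link C6 to C10: C3 with O7, C11 with C1, and C4 with C9. Any two bridges, with C6 and C10, close a six-membered ring, so the skeleton holds three such rings. The whole change is written `O=[C:3]1[C@H:6]2[CH:11]=[C:1](c3ccccc3)[C@@H:10]([O:7]1)[C:9](CO)=[CH:4]2>>O=[C:3]=[O:7].OC[c:9]1[cH:10][c:1](-c2ccccc2)[cH:11][cH:6][cH:4]1`.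

The step drawn here, read from left to right, is a retro-Diels-Alder loss of carbon dioxide from the bicyclic adduct of a 2-pyrone and an alkyne.

Two bonds break in this step, C6-C3 and C10-O7, and both lie in the bridge that holds the carbonyl group. The drawing shows no new bond between atoms that were apart in the adduct. One of the two is a carbon-carbon bond ending at C6, the other a carbon-oxygen bond ending at C10. With both gone, C3 leaves with its two oxygens as carbon dioxide, `O=[C:3]=[O:7]`, and O7-C3 rises to a double bond. The six carbons left behind, C1, C4, C6, C9, C10 and C11, make up the benzene ring of `OC[c:9]1[cH:4][cH:6][cH:11][c:1](-c2ccccc2)[cH:10]1`. Around that ring, C6-C11, C6-C4, C1-C10 and C10-C9 gain double-bond character, and C11-C1 and C4-C9, drawn as double bonds in the adduct, become bonds of the ring as well. The phenyl group stays on C1 and the hydroxymethyl group stays on C9, so these two carbons, with C10 between them, keep their substituents in the product. C10 is left with only its hydrogen, and C6 likewise. Of the two broken bonds, then, the one at C10 ends at a carbon flanked by the two substituted carbons, and the one at C6 ends at a carbon flanked by two carbons that bear hydrogen.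

How far a bond has come means the share that it has made of its change in Wiberg bond order between the path's two ends; energies are electronic, at B3LYP-D3(BJ)/def2-SVP, in the gas phase, counted from the minimum at the reactant end of the path. The step has a barrier of 15.5 kcal/mol and a reaction energy of -52.7 kcal/mol. At the saddle point C6-C3 measures 1.74 Å (bond order 0.65) and C10-O7 measures 1.93 Å (bond order 0.45). The 372 steps of its class, computed alike, have a median of 39% for how far the two breaking bonds have come at the saddle point, and eight of ten lie between 36% and 41%; here it is 39% on the mean: this step lies inside that span. Halved at the median of their reaction energies, -53.4 kcal/mol, these steps show a median of 39% at the saddle points of the more downhill half and of 39% in the other half: within a point of each other: in this class the two halves do not part; this step is of the less downhill half. Beside two other classes computed alike, from the most downhill on, each with its median reaction energy and the median of how far the bonds have come at its saddle points: this step's own class, 372 steps: -53.4 kcal/mol, 39%; 195 steps of the kind a rearrangement of an isocyanide to a nitrile: -19.3 kcal/mol, 61%; 389 steps of the kind a cheletropic loss of carbon monoxide from a cyclic ketone to a diene: +28.9 kcal/mol, 58%. Of every 100 steps of this step's class 0 have the bond in C6-C3's place further along at the saddle point, 83 the one in C10-O7's place, and in 17 the two are level or no call can be made; in this step C10-O7 is the further along. Within 3 points of the median of this step's class: there lie eight of ten or more of its steps, and so much a next step of the class has to allow for.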